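We put the step on the board: `COc1cc(C2=C(c3ccc(OC)c(OC[CH:1]=[CH2:2])[c:6]3)SCC2)cc(OC)c1OC>>COc1cc(C2=C(c3ccc(OC)c4[c:6]3[C@@H:1]([CH2:2])CO4)SCC2)cc(OC)c1OC`. On the left, C6 is the aryl carbon that carries the unpaired electron. One ring neighbour of C6 bears the allyloxy group, with a methoxy group on the carbon beyond it. The other neighbour bears a sulfur-containing ring, and the double bond of that ring carries a trimethoxyphenyl group. In the allyl group, C1 is the inner alkene carbon, joined through a methylene group to the oxygen, and C2 is the terminal alkene carbon. On the right, C1-C6 is a new bond, C2-C1 becomes a single bond, and C2 carries the unpaired electron. In kind, the step is a closure of a five-membered ring by an aryl radical on an allyl group. How close are C1 and C6 at the saddle point? How far has the alkene bond C2-C1 stretched there? How large is the barrier, and where does the step finish? We write down a C1-C6 distance of 2.33 Å in the transition structure, with C2-C1 at 1.34 Å at the saddle point beside it. The alkene bond gets its two outer values, a C2-C1 distance of 1.32 Å at the reactant end of the path and a C2-C1 distance of 1.48 Å in the path's last minimum. The new bond, for its part, shows C1-C6 of length 1.53 Å at the product end of the path. For the energies, we state the setting: gas-phase free energy (1 atm, 298 K, low modes treated after Grimme), with barriers counted from the reactant-side minimum. OrbMol v2 (a neural network potential) provided the energies and coordinates. This step has a barrier of 3.0 kcal/mol. It closes with a -31.1 kcal/mol reaction energy between the minima at either end. The path began from one starting conformer. The potential was built to copy ωB97M-V with def2-TZVPD.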